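The ring of atoms in which the bonds change is the place to start in `Cl[C:7]#[N+:1][O-:2].C/[N:9]=[CH:3]/CC(F)F>>C[N:9]1[C:7](Cl)=[N:1][O:2][C@@H:3]1CC(F)F`. At the saddle point that ring has five atoms: C7, N1 and O2 from one molecule, N9 and C3 from the other.

The step drawn here, read from left to right, is a 1,3-dipolar cycloaddition of a nitrile oxide to an imine.

The nitrile oxide is `[O-:2][N+:1]#[C:7]Cl`. Its C7 carries a chlorine and is drawn with a triple bond to N1, and N1 is joined to O2. N1 bears the formal plus charge, O2 the formal minus charge. Neither of these two atoms carries any further group.

The imine is `C/[N:9]=[CH:3]/CC(F)F`. Its N9 carries a methyl group and is drawn with a double bond to C3. C3 carries one hydrogen and a methylene group, and that methylene group in turn carries a difluoromethyl group, a carbon with two fluorines and one hydrogen. The fluorines therefore stand on the second carbon out from C3.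

Two bonds form. C7-N9 joins the chlorine-bearing carbon of the nitrile oxide to the methyl-bearing nitrogen of the imine. O2-C3 joins the oxygen of the nitrile oxide to the imine carbon that holds the side chain. N9-C3 drops to a single bond. C7-N1, drawn triple in the nitrile oxide, is drawn double in the product. Every atom of the two reactants ends up in one molecule, with nothing split off.

That molecule is `C[N:9]1[C:7](Cl)=[N:1][O:2][C@@H:3]1CC(F)F`, a five-membered ring that runs from N9 to C7, on to N1, O2 and C3, and back to N9. Each group stays where it was: the chlorine on C7, the methyl group on N9, the hydrogen and the fluorinated side chain on C3. C3 is now a stereocentre, and the product is drawn as one configuration at that carbon. The formal charges on N1 and O2 are gone, and the ring is drawn neutral.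

Counted from the complex of the two partners, the energies are electronic, at B3LYP-D3(BJ)/def2-SVP in the gas phase; how far a bond has come is measured by the share made of its change in Wiberg bond order from end to end of the path. 8.6 kcal/mol is the barrier, -43.3 kcal/mol the reaction energy. At the saddle point C7-N9 measures 2.06 Å (bond order 0.29) and O2-C3 measures 2.65 Å (bond order 0.11). There the two forming bonds have come 19% of their way on the mean; in its class, 49 steps computed alike, the median is 24% and eight of ten lie between 20% and 27%: this step lies at the lower edge of that span, within a point of its end. Cut in two at their median reaction energy, -33.2 kcal/mol, these steps part so: the more downhill half has its saddle points at a median of 23%, the other half at 25%: in this class the bonds have come less far at the saddle points of the more downhill steps; this step is of the more downhill half. Taken class by class, 167 classes computed alike: the classes' saddle points lie at a median of 26% in the third with the most downhill median reaction energies (-107.9 kcal/mol to -35.0 kcal/mol), 39% in the middle third, 51% in the third at the uphill end (-7.8 kcal/mol to +38.4 kcal/mol); this step's class, at -33.2 kcal/mol, belongs to the middle third; for related steps textbooks know this direction, the more downhill the earlier the saddle point, as the Hammond postulate. Within 4 points of the median of this step's class: there lie eight of ten or more of its steps, and so much a next step of the class has to allow for; less far the more downhill that next step is.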